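Student: What changes at the reacting atoms in this step, and what does its barrier tell me for a further step?

Tutor: Begin with the groups on and beside the reacting atoms, as drawn in `Fc1c(F)c(F)c(-c2ccc[n:2]c2)c(F)c1F.C[C:3](=[O:8])[O:1][OH:9]>>Fc1c(F)c(F)c(-c2ccc[n+:2]([O-:9])c2)c(F)c1F.C[C:3]([OH:8])=[O:1]`. As drawn, from left to right, this step is an oxidation of a pyridine at nitrogen to its N-oxide by a peracid. N2 stands in a six-membered ring between two carbons, each of which bears one hydrogen, and N2 itself bears no substituent. One of those two carbons has a neighbour carrying a pentafluorophenyl group, whose five fluorines sit on a second six-membered ring. The peracid is peracetic acid. Its C3 bears a methyl group, a double bond to O8 and a single bond to O1. O1 stands between C3 and O9, and O9 holds H9, giving the peracid three oxygens with three different sets of neighbours.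

Two bonds form, N2-O9 and H9-O8, and two break, O9-H9 and O9-O1. O9 passes from O1 to N2, and H9 passes from O9 to O8. On C3, O1-C3 rises to a double bond and C3-O8 drops to a single bond. The products are `[O-:9][n+:2]1cccc(-c2c(F)c(F)c(F)c(F)c2F)c1` and acetic acid, `CC(=O)O`. In the first of these, N2 has three neighbours, two ring carbons and O9, and carries a formal positive charge. O9 has N2 as its one neighbour and carries a formal negative charge.

Barriers are told in electronic energy, at B3LYP-D3(BJ)/def2-SVP; a barrier is counted from the separated molecules; no structure was relaxed in a solvent model: each such model acts on the gas-phase geometries as they are. In a conductor-like polarizable continuum model of acetonitrile this step's barrier is 8.4 kcal/mol; in the SMD (solvation model based on density) continuum model of acetonitrile it is 9.7 kcal/mol: a change of +1.3 kcal/mol. Taking the 55 counted steps of the class together, the shift of the barrier has +1.4 kcal/mol as its median and +0.9 kcal/mol to +1.7 kcal/mol as the span of eight in ten; this step, itself counted, lies within that span. Turning to a further step of this class, the estimate of the barrier in the SMD model of acetonitrile is the value in the conductor-like model of acetonitrile plus 1.4 kcal/mol; the margin that goes with the estimate is 0.5 kcal/mol, the farthest that the span runs from its median; no error of a continuum model is in that margin, only the spread of the shift. Carried out on this step, the rule gives 8.4 kcal/mol plus 1.4 kcal/mol, that is 9.8 kcal/mol, and the calculation in the SMD model of acetonitrile has 9.7 kcal/mol; the gap, 0.1 kcal/mol, lies inside the margin; without the 1.4 kcal/mol of the rule the gap is 1.3 kcal/mol.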